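`C[C:6]1=[N+:3]([O-:9])CCC1.C[C:1]#[C:8]CO`

Five atoms make up the ring in which the bonds change: C6, N3 and O9 on one side, C1 and C8 on the other. Take nothing on trust, and read the drawing atom by atom: `C[C:6]1=[N+:3]([O-:9])CCC1.C[C:1]#[C:8]CO>>C[C@@:6]12CCC[N:3]1[O:9][C:8](CO)=[C:1]2C`. As drawn, from left to right, this step is a 1,3-dipolar cycloaddition of a nitrone to an alkyne.

The molecule on the left is a five-membered ring with a methyl group on C6. C6 is double-bonded to N3, which carries a positive formal charge and holds O9, which carries a negative one. The molecule on the right is an open chain: a methyl group on C1, a triple bond from C1 to C8, and a hydroxymethyl group on C8. Right of the arrow, C6 holds C1, O9 holds C8, and a new five-membered ring runs through C6, N3, O9, C8 and C1, fused to the old ring along C6-N3. The formal charges are gone. Two bonds form, C6-C1 and O9-C8. C6-N3 drops to a single bond, and C1-C8 is drawn double where it was triple.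

A drawing holds atoms and bonds alone. Which terms stand behind every number from here on? Here the level is B3LYP-D3(BJ)/def2-SVP in the gas phase, energies are told in electronic energy and a barrier is measured from the complex of the two partners, save where something else is named. And what is meant by a bond order? The charges are IAO charges and the bond orders are of Wiberg's kind, in the IAO basis.

How far apart do C6 and C1 stand near the start of the path, and O9 and C8? 3% into the stretch of the path in which the bonds change, the electronic energy at B3LYP-D3(BJ)/def2-SVP in the gas phase stands at 12.7 kcal/mol above the complex of the two partners; C6-C1 is 2.62 Å long (bond order 0.06), O9-C8 is 2.52 Å long (0.06).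

Where, then, does the transition state lie? The transition state lies at 40% of the stretch of the path in which the bonds change. How high is it, asked of two methods? The calculation gives a barrier of 24.1 kcal/mol at B3LYP-D3(BJ)/def2-SVP in the gas phase, in electronic energy, above the complex of the two partners. Beside it stands a barrier of 25.4 kcal/mol at ωB97M-V/def2-TZVP//B3LYP-D3(BJ)/def2-SVP in the gas phase, in electronic energy, above the complex of the two partners.

What share of the change in bond order have C6-C1 and O9-C8 reached at that point? At the transition state the two forming bonds stand, on average, at 34% of their change in bond order; under 40% counts as early and over 60% as late, so it is early; the per cent of the stretch measures something else, the place on the way. The path runs in one stage.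

Past the transition state, how long are C6-C1 and O9-C8? 77% into the stretch of the path in which the bonds change, the electronic energy at B3LYP-D3(BJ)/def2-SVP in the gas phase stands at 0.5 kcal/mol above the complex of the two partners; C6-C1 is 1.69 Å long (bond order 0.85), O9-C8 is 1.70 Å long (0.76). From the point at 77% of that stretch the energy has 27.3 kcal/mol yet to fall to the minimum at the product end of the path. The whole step carries a reaction energy of -26.8 kcal/mol at B3LYP-D3(BJ)/def2-SVP in the gas phase, in electronic energy, between the minima at the two ends of the path.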